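Look at the reaction as drawn: `CC(=O)[C:2](C)=[N+:1]=[N-:8].FC(F)(F)[N:3]=[CH2:7]>>CC(=O)[C@@:2]1(C)[N:1]=[N:8][N:3](C(F)(F)F)[CH2:7]1`. As drawn, from left to right, this step is a 1,3-dipolar cycloaddition of a diazo compound to an imine. What sits on the reacting atoms? In the diazo compound `CC(=O)[C:2](C)=[N+:1]=[N-:8]`, C2 carries a methyl group and an acetyl group and is double-bonded to N1; N1 bears the formal positive charge and the terminal N8 the formal negative one. In the imine `[CH2:7]=[N:3]C(F)(F)F`, N3 carries a trifluoromethyl group and is double-bonded to C7, a methylene end with two hydrogens. Which bonds have to change? You can read two new bonds off the drawing: C2-C7 forms, joining the substituted carbon of the diazo compound to the methylene end, and N8-N3 forms, joining the terminal nitrogen to the imine nitrogen. C2-N1 drops to a single bond, and C7-N3 drops to a single bond. What do you get? The product `CC(=O)[C@:2]1(C)[CH2:7][N:3](C(F)(F)F)[N:8]=[N:1]1` has a new five-membered ring, and the formal charges are gone. C2 is now a stereocentre bearing the methyl group, the acetyl group, N1 and C7, while N3 bears the trifluoromethyl group, C7 and N8. The geometries come from B3LYP-D3(BJ)/def2-SVP; the barriers, electronic energies in the gas phase, count from the separated molecules. This step's barrier is 13.8 kcal/mol at M06-2X/def2-TZVP and 11.6 kcal/mol at ωB97M-V/def2-TZVP: it moves by -2.2 kcal/mol. In its class 68 steps are computed alike, median move -1.8 kcal/mol; between -2.4 kcal/mol and -0.9 kcal/mol fall eight of ten moves: this step lies inside that span. For a next step of this class computed alike, add the class's median to its barrier at M06-2X/def2-TZVP and allow 0.9 kcal/mol either way for the barrier at ωB97M-V/def2-TZVP: the sum lay that near in eight of ten or more of the steps counted. This step's own barriers, 13.8 kcal/mol at M06-2X/def2-TZVP and 11.6 kcal/mol at ωB97M-V/def2-TZVP, differ by 2.2 kcal/mol; the sum with the median is 12.0 kcal/mol, 0.4 kcal/mol the distance left: within the allowance. None of the 68 steps counted is this step.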